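`Clc1ccc([C:1]([CH:6]=[C:10]=[O:3])=[O:7])cc1.C1C[C:9](=[O:5])C1>>Clc1ccc([C:1]2=[CH:6][C:10](=[O:3])[O:5][C:9]3(CCC3)[O:7]2)cc1`

`C[Si](C)(C)[C:1](=[O:7])[CH:6]=[C:10]=[O:3].C1C[C:9](=[O:5])C1>>C[Si](C)(C)[C:1]1=[CH:6][C:10](=[O:3])[O:5][C:9]2(CCC2)[O:7]1`

The two reactions shown share their class: either one, taken from left to right as drawn, is a [4+2] cycloaddition of an alpha-oxoketene with a carbonyl compound to a 1,3-dioxin-4-one.

Constant in both reactions: cyclobutanone stands on the left, with its carbonyl bond C9-O5, beside an alpha-oxoketene. In that ketene, C1 carries O7 as a carbonyl and is singly bonded to C6. C6 bears one hydrogen and is double-bonded to C10, and C10 is double-bonded to O3. Each left-hand side is two separate molecules; each right-hand side is one. That one molecule has a new six-membered ring, and one ring carbon is also a member of the old four-membered ring. Atoms of the new ring, in order: C1, C6, C10, O5, C9, O7.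

Two bonds are new on the right: O7-C9 forms and C10-O5 forms. O7-C1, C6-C10 and C9-O5 each drop to a single bond, and C1-C6 rises to a double bond. C9 ends up with two ring oxygens, O5 and O7.

The one change between the members is the group on C1: a benzene ring with chlorine para to C1 in the 4-chlorophenyl member, and a silicon with three methyl groups, bonded to C1 through silicon, in the trimethylsilyl member. On both sides the group sits directly on C1, an atom whose bonds change. Neither new bond ends on C1: its neighbour O7 is an end of O7-C9, and C6 stands between C1 and C10.

Which member has the lower, that is the more negative, reaction energy is said only for differences above 1.0 kcal/mol; structures are not part of the comparison: reactants and products are those optimised at B3LYP-D3(BJ)/def2-SVP for both levels; only the level changes; the reaction energies stay electronic and in the gas phase; right-hand side less left-hand side, taken between the separate, relaxed molecules of the two sides: that is either member's reaction energy.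

The reaction energies at B3LYP/def2-SVP are -23.9 kcal/mol (the 4-chlorophenyl member) and -26.8 kcal/mol (the trimethylsilyl member), so that the trimethylsilyl member lies 2.9 kcal/mol lower.

The 4-chlorophenyl member has a reaction energy of -30.7 kcal/mol at B3LYP-D3(BJ)/def2-SVP, the trimethylsilyl member one of -33.9 kcal/mol: a difference of 3.2 kcal/mol, and the trimethylsilyl member lies lower.

Run the trimethylsilyl member's reaction forwards and the 4-chlorophenyl member's backwards, on paper: the energy of that exchange is the trimethylsilyl member's reaction energy less the 4-chlorophenyl member's.

Putting B3LYP-D3(BJ)/def2-SVP in place of B3LYP/def2-SVP shifts the 4-chlorophenyl member's reaction energy by -6.8 kcal/mol and the trimethylsilyl member's by -7.1 kcal/mol: the difference goes from -2.9 kcal/mol to -3.2 kcal/mol, a change of 0.3 kcal/mol.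

For this class the count runs over 824 pairs, which draw on 468 reactions: the median sizes are 5.6 kcal/mol for the shift of a reaction energy and 0.5 kcal/mol for the change of a difference; in eight pairs out of ten the change stays at 1.1 kcal/mol or less; 568 pairs can be ranked at B3LYP/def2-SVP, and at B3LYP-D3(BJ)/def2-SVP the ranking is unchanged in 499, reversed in 1 and lost, as too close, in 68; this pair was itself counted.

On a further pair from this class, carry the difference at B3LYP/def2-SVP over unchanged; eight times out of ten the difference at B3LYP-D3(BJ)/def2-SVP lies within 1.1 kcal/mol of that; the lower member stays the lower in 499 of 568 pairs that can be ranked; one reaction energy alone shifts by 5.6 kcal/mol in the median, at least double the 0.5 kcal/mol of a difference; the counts compare one setting with the other and give no verdict on either level.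

This pair's own difference changes by 0.3 kcal/mol between the two settings, within the rule's 1.1 kcal/mol; the ranking is the same both times: the trimethylsilyl member lies lower at B3LYP/def2-SVP and at B3LYP-D3(BJ)/def2-SVP.

How often such an estimate holds was counted on some computed cases of the class; for further cases it may hold less often.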